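Start with what stands on the atoms that react in `CCOC(=O)[C:6]#[N+:7][S-:8].C[C:5](C)=[CH:1]C=O>>CCOC(=O)[C:6]1=[N:7][S:8][C:5](C)(C)[C@H:1]1C=O`. C6 bears the ethyl ester group and is joined by a triple bond to N7, which carries the formal plus charge; S8, bonded to N7, carries the formal minus charge. In the other molecule C5 bears two methyl groups, and C1 bears one hydrogen and the aldehyde group. As drawn, from left to right, this step is a 1,3-dipolar cycloaddition of a nitrile sulfide to an alkene. The product shows what has to change: C6-C1 forms, S8-C5 forms, C1-C5 drops to a single bond, and C6-N7 is drawn double, in a five-membered ring of C6, N7, S8, C5 and C1.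

What has to be known before any barrier for this step can be trusted? Its origin, to begin with. The saddle point and the minima on both sides were optimised at B3LYP-D3(BJ)/def2-SVP, and every other level here is a single point on those geometries. Two questions stay open. How high is the saddle point above the two molecules, and how far does that figure differ from level to level?

Energies are given in electronic energy at B3LYP-D3(BJ)/def2-SVP in the gas phase, unless something else is named, and a barrier is counted from the separated molecules. The calculation has a 3.2 kcal/mol barrier in electronic energy above the separated molecules at B3LYP-D3(BJ)/def2-SVP in the gas phase. The two sides of the step stand apart by a reaction energy of -42.4 kcal/mol in electronic energy between the separate, relaxed molecules of the two sides at B3LYP-D3(BJ)/def2-SVP in the gas phase.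

What does a change of basis set alone do? That change brings a 3.7 kcal/mol barrier in electronic energy above the separated molecules at B3LYP-D3(BJ)/6-31G(d)//B3LYP-D3(BJ)/def2-SVP in the gas phase. The two sides now stand apart by a reaction energy of -43.2 kcal/mol in electronic energy between the separate, relaxed molecules of the two sides at B3LYP-D3(BJ)/6-31G(d)//B3LYP-D3(BJ)/def2-SVP in the gas phase. Set against B3LYP-D3(BJ)/def2-SVP, B3LYP-D3(BJ)/6-31G(d)//B3LYP-D3(BJ)/def2-SVP moves the barrier, counted from the separated molecules, by 0.5 kcal/mol, which counts as about the same, both in electronic energy in the gas phase.

And if the basis set of the geometry's own level stays while the functional is exchanged? The step then has a 2.8 kcal/mol barrier in electronic energy above the separated molecules at PBE0-D3(BJ)/def2-SVP//B3LYP-D3(BJ)/def2-SVP in the gas phase. Its two sides are separated by a reaction energy of -51.7 kcal/mol in electronic energy between the separate, relaxed molecules of the two sides at PBE0-D3(BJ)/def2-SVP//B3LYP-D3(BJ)/def2-SVP in the gas phase. Set against B3LYP-D3(BJ)/def2-SVP, PBE0-D3(BJ)/def2-SVP//B3LYP-D3(BJ)/def2-SVP moves the barrier, counted from the separated molecules, by 0.5 kcal/mol, which counts as about the same, both in electronic energy in the gas phase.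

Two levels remain, each with a new functional and a new basis set. What do they give? The first of them brings a 7.1 kcal/mol barrier in electronic energy above the separated molecules at M06-2X/6-311+G(d,p)//B3LYP-D3(BJ)/def2-SVP in the gas phase. Beside it stands a reaction energy of -49.7 kcal/mol in electronic energy between the separate, relaxed molecules of the two sides at M06-2X/6-311+G(d,p)//B3LYP-D3(BJ)/def2-SVP in the gas phase. Set against B3LYP-D3(BJ)/def2-SVP, M06-2X/6-311+G(d,p)//B3LYP-D3(BJ)/def2-SVP raises the barrier, counted from the separated molecules, by 3.9 kcal/mol, both in electronic energy in the gas phase.

The last one brings a 7.6 kcal/mol barrier in electronic energy above the separated molecules at ωB97M-V/def2-TZVP//B3LYP-D3(BJ)/def2-SVP in the gas phase. Beside it stands a reaction energy of -53.1 kcal/mol in electronic energy between the separate, relaxed molecules of the two sides at ωB97M-V/def2-TZVP//B3LYP-D3(BJ)/def2-SVP in the gas phase. Set against B3LYP-D3(BJ)/def2-SVP, ωB97M-V/def2-TZVP//B3LYP-D3(BJ)/def2-SVP raises the barrier, counted from the separated molecules, by 4.4 kcal/mol, both in electronic energy in the gas phase.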